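The drawn structures are these: `c1(ccccc1)C1(c2ccccc2)[CH2:8][C@@H](OC1=O)Cn1ccnc1-c1ccccc1.c1c2C([N:2]([O:9])C(=O)c2ccc1)=O>>c1c(cccc1)-c1nccn1C[C@@H]1OC(C([CH:8]1)(c1ccccc1)c1ccccc1)=O.c1cc2C(=O)[N:2](C(c2cc1)=O)[OH:9]`. In kind, the step is a hydrogen atom transfer to the phthalimide N-oxyl radical. The substrate is a five-membered lactone. The carbon next to its ring carbonyl carries two phenyl groups, and C8, a ring methylene, joins that carbon to the ring methine. The methine is bonded to the ring oxygen and bears a methylene arm to a phenyl-substituted imidazole. In the phthalimide oxyl, O9 stands on N2 of the five-membered imide ring. C8-H8 breaks and H8-O9 forms, which leaves a carbon radical at C8 and a neutral hydroxy imide.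

The forecaster saw the drawings, the changing bonds, the method and what was asked, and no number. The forecaster reasoned that the new oxygen-hydrogen bond would be fairly weak, since delocalisation onto nitrogen should stabilise the oxyl radical. The carbon-hydrogen bond to be broken was expected to be strong and essentially unactivated. The forecaster judged that the step should be uphill. The forecaster argued that the neighbouring phenyl groups could not conjugate with the new radical centre. The ring oxygen was expected to withdraw electron density, and that should disfavour attack by the electrophilic oxyl radical. The forecaster reasoned that zero-point loss should reduce the free-energy barrier and that tightening of the pair should raise it by a similar or slightly greater amount. The forecaster concluded with one figure for the barrier. The forecaster also reasoned that an uphill step should have a somewhat late transition state, with the hydrogen nearer to oxygen than to carbon.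

In what comes next, gas-phase free energy (298 K, 1 atm, low modes after Grimme) is meant, counted from the two partners' complex. Both energies and geometries were computed with OrbMol v2 (a neural network potential). The potential was built to copy ωB97M-V with def2-TZVPD. A small network taught on like steps at the potential's target DFT level adjusted the electronic energies and left the geometries unchanged. This step comes with a 15.4 kcal/mol reaction energy, from start to end of the path, where the products stay together as one complex. The transition state carries a barrier of 28.2 kcal/mol. The blind guess of 18.0 kcal/mol for the barrier proved 10.2 kcal/mol too low. A single arrangement and conformer of the partners was followed, and a lower one may exist.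

The geometry comes next, beginning at the oxygen that takes up the hydrogen. The computation yields an N2-O9 separation of 1.25 Å at the path's reactant end, N2-O9 at 1.33 Å at the transition state and N2-O9 at 1.36 Å in the path's last minimum. For the carbon-hydrogen bond, the optimised structures show a C8-H8 distance of 1.09 Å in the path's first minimum and C8-H8 at 1.38 Å at the transition state. The guess of 1.34 Å for C8-H8 turned out 0.04 Å too short. The oxygen-hydrogen bond appears with H8-O9 measuring 0.97 Å at the product end of the path and H8-O9 at 1.17 Å at the saddle. The guess of 1.19 Å for H8-O9 turned out 0.02 Å too long. The correction enters the electronic energy only, and the thermal terms are the potential's own.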